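`CC(=O)[N-:1][N+:8](C)=[CH2:6].O=[N+]([O-])[CH:9]=[CH2:2]`

Two bonds have to be made here, C6-C9 and N1-C2, and none has to be broken outright. The first partner is `CC(=O)[N-:1][N+:8](C)=[CH2:6]`. Its N1 carries the formal negative charge and an acetyl group, its N8 carries the formal positive charge and a methyl group, and C6 is the methylene end doubly bonded to N8. The second partner is nitroethylene, `O=[N+]([O-])[CH:9]=[CH2:2]`, where C9 bears the nitro group and C2 is the unsubstituted methylene end. In the drawn structures C6-N8 drops to a single bond, and C9-C2 drops to a single bond as well. The product is `CC(=O)[N:1]1[N:8](C)[CH2:6][C@H:9]([N+](=O)[O-])[CH2:2]1`. Its ring has five members, and the nitro group sits on the ring carbon next to C6.

So the connectivity is settled by the drawing: the charged nitrogen goes to the bare methylene of the alkene, and the methylene of the first partner goes to the nitro-bearing carbon. The calculation located the exo transition state for this ring closure. What the drawing leaves open is what a chemist planning the reaction wants to know. Does anything sit between the starting pair and the ring? Where on the way does the top of the hill come? How long are the two new bonds there? How high is the hill?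

Some conventions come before any number. For the energies, the level is B3LYP-D3(BJ)/def2-SVP in the gas phase and the energies are given in electronic energy, unless something else is named; a barrier is counted from the complex of the two partners. For the bonding, bond orders are Wiberg bond orders in the IAO basis and charges are IAO charges.

On the matter of a stop on the way, the path has a single stage.

Now to the top of the hill. As the computed path has it, the transition state lies at 38% of the stretch of the path in which the bonds change, and judged by how far the bond changes have come, the transition state is early. The things to look at in the molecule there are the two gaps that must close, one between carbon and carbon, the other between nitrogen and carbon. In the optimised path, 38% into the stretch of the path in which the bonds change, the electronic energy at B3LYP-D3(BJ)/def2-SVP in the gas phase stands at 2.8 kcal/mol above the complex of the two partners; C6-C9 is 2.50 Å long (bond order 0.20), N1-C2 is 2.08 Å long (0.38).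

That point carries the height of the hill as well. For the path itself the result is a 2.8 kcal/mol barrier in electronic energy above the complex of the two partners at B3LYP-D3(BJ)/def2-SVP in the gas phase. With the energy redone on the same geometry, the result is a 5.6 kcal/mol barrier in electronic energy above the complex of the two partners at ωB97M-V/def2-TZVP//B3LYP-D3(BJ)/def2-SVP in the gas phase.

How does each new bond come along beyond the top? For the carbon-carbon link, C6-C9 is half changed at 65% of the stretch of the path in which the bonds change. For the nitrogen-carbon link, N1-C2 is half changed at 51% of that stretch.

What remains is the product end of the path. There the question is how close the two new ring bonds have come to ordinary single bonds, and where the energy stands against the starting pair. By the calculation, 98% into the stretch of the path in which the bonds change, the electronic energy at B3LYP-D3(BJ)/def2-SVP in the gas phase stands at 32.4 kcal/mol below the complex of the two partners; C6-C9 is 1.69 Å long (bond order 0.88), N1-C2 is 1.53 Å long (0.93).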